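A: Start with the drawing, `C[Si](C)(C)[C:4]([N:6](C)[CH2:7][CH:5]=[CH2:9])=[CH2:3]`. C4 carries the trimethylsilyl group, the nitrogen N6 and a terminal methylene, C3. N6 bears a methyl group and the allyl chain, in which C7 is bonded to C5 and C5 is doubly bonded to the terminal C9.

B: And the product?

A: `C[Si](C)(C)/[C:4](=[N:6]/C)[CH2:3][CH2:9][CH:5]=[CH2:7]`. C3-C9 forms and N6-C7 breaks. C4-N6 rises to a double bond, C3-C4 drops to a single bond. In the allyl part C7-C5 rises to a double bond and C5-C9 drops to a single bond. The reacting atoms form a ring of six atoms at the transition state, and its shape is a chair.

B: What would someone say who saw only these drawings?

A: The forecaster reasoned that the lone pair on nitrogen makes C3 nucleophilic and that C9 is its electrophilic partner. It therefore expected the new carbon-carbon bond to change before the nitrogen-carbon bond lets go. The forecaster judged the product to be considerably more stable, so the transition state should be early. The forecaster thought that lone-pair donation eases this shift compared with the all-carbon case, and its guessed barrier was chosen accordingly. It also expected a path in one stage, with no intermediate.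

B: Then walk the path. Two conventions, please, ahead of any value.

A: On energies, unless something else is named, an energy here is an electronic energy at B3LYP-D3(BJ)/def2-SVP in the gas phase, and a barrier is counted from the minimum at the reactant end of the path. On bonds, by bond order is meant the Wiberg bond order in the IAO basis.

B: Where do C3 and C9 stand near the reactant end, and is N6 still tied to C7 there?

A: In the calculation, at 4% of the stretch of the path in which the bonds change the electronic energy at B3LYP-D3(BJ)/def2-SVP in the gas phase is 14.8 kcal/mol above the minimum at the reactant end of the path, with C3-C9 at 2.63 Å (bond order 0.06), N6-C7 at 1.51 Å (0.94).

B: Now the same two contacts at the other end of the stretch.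

A: There, at 97% of that stretch the energy is 9.8 kcal/mol, with C3-C9 at 1.65 Å (bond order 0.92), N6-C7 at 2.48 Å (0.05).

B: What of the top between those two points?

A: The saddle point stands for a barrier in electronic energy above the minimum at the reactant end of the path at B3LYP-D3(BJ)/def2-SVP in the gas phase that comes to 35.1 kcal/mol. A single-point energy on the same geometry yields a barrier in electronic energy above the minimum at the reactant end of the path at ωB97M-V/def2-TZVP//B3LYP-D3(BJ)/def2-SVP in the gas phase that comes to 39.5 kcal/mol.

B: How does that sit with the number from the drawings?

A: The blind forecast of 25.0 kcal/mol for the barrier in electronic energy above the minimum at the reactant end of the path at B3LYP-D3(BJ)/def2-SVP in the gas phase was 10.1 kcal/mol too low.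

B: And the location of the top along the stretch?

A: As computed, the transition state lies at 50% of the stretch of the path in which the bonds change. On that count, the blind forecast that the transition state would be early does not hold: judged by how far the bond changes have come, the transition state is central.

B: Any stop on the way between the ends?

A: Regarding the form of the profile, the forecast that the path would run in one stage holds: the path runs in one stage.

B: That leaves the sequence of the two bonds. Where is each at its midpoint?

A: For the new bond, C3-C9 is half changed at 56% of the stretch of the path in which the bonds change. For the bond to nitrogen, N6-C7 is half changed at 47% of that stretch.

B: The ruling on sequence, then?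

A: The blind forecast that C3-C9 would change before N6-C7 along the path has the numbers leaning against it: they put N6-C7 ahead, though not by enough on every measure for a firm call.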